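`[Ni:4]([CH2:3][CH2:1]c1cnc(Oc2ccc(OC(=O)N3CCCC3)cc2)c(Cl)c1)(<-[P:2](C1CCCCC1)(C1CCCCC1)C1CCCCC1)[Cl:6]`

The organic partner is an alkyl chain of C3 and C1, held on nickel by the Ni4-C3 bond. C1 carries H1 and a pyridine ring; the ring carbon next to the ring nitrogen bears an aryloxy group, and the carbon after it a chlorine atom. The oxygen of that group leads to a benzene ring with a carbamate at its para carbon, the carbamate nitrogen being closed into a saturated pyrrolidine ring. The step in question reads as follows: `[Ni:4]([CH2:3][CH2:1]c1cnc(Oc2ccc(OC(=O)N3CCCC3)cc2)c(Cl)c1)(<-[P:2](C1CCCCC1)(C1CCCCC1)C1CCCCC1)[Cl:6]>>[NiH:4]<-1([Cl:6])(<-[P:2](C2CCCCC2)(C2CCCCC2)C2CCCCC2)<-[CH:1](=[CH2:3]1)c1cc(c(nc1)Oc1ccc(cc1)OC(N1CCCC1)=O)Cl`.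

The drawing shows a beta-hydride elimination at nickel. At the start Ni4 bears tricyclohexylphosphine and chloride. The cyclohexyl rings sit on P2, and the pyridine, the ether oxygen and the carbamate stand unchanged on both sides of the drawing. Behind structures and energies stands OrbMol v2, a neural network potential. In the drawing Ni4-H1 forms, and C1-H1 breaks; C1 joins Ni4 as part of the bound alkene. In the end form C1 keeps the pyridine ring, C3 keeps its bond to Ni4, and the C1-C3 link is the alkene.

The drawing leaves several matters open. Does anything already tie H1 to the metal at the start? The drawing omits it, but at the start H1 and C1 are already held by Ni4, an agostic contact. How do the groups on Ni4 lie against one another? On Ni4, C3 lies opposite P2 at the start and the former H1 opposite Cl6 at the end, and no rearranged form was computed. Which spin state applies? All three points were computed with paired spins, as a singlet.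

Now the shape, point by point. Where does H1 stand as the step opens? Before the step C1-H1 stands at 1.24 Å, and before the step Ni4-C1 stands at 2.10 Å. How far does the metal draw the hydrogen in? Ni4-H1 is 1.60 Å before the step, 1.44 Å in the transition structure and 1.44 Å after the step. No length is given for C1-H1 at the transition state, where the method is less sure. What do the chain carbons and the other ligands do meanwhile? Ni4-C3 is 1.89 Å before the step and 2.01 Å at the transition state, and before the step C3-C1 is 1.47 Å, at the saddle point 1.40 Å, after the step 1.36 Å. Before the step Ni4-P2 is 2.28 Å, at the saddle point 2.21 Å, after the step 2.15 Å, and Ni4-Cl6 moves from 2.17 Å before the step to 2.22 Å in the transition state and to 2.25 Å after the step.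

What does it cost to cross the saddle point, and where does the step end? OrbMol v2 was fitted to ωB97M-V/def2-TZVPD, and a small network trained at that level on like steps corrected the electronic energies. Electronic energies hold no zero-point energy, while a hydrogen moves in this step. The measure is gas-phase electronic energy, from the first minimum. The step passes over a 1.4 kcal/mol barrier. The barrier is that of one starting conformer. Counted from the start, the final form is 1.2 kcal/mol lower. In one direction, forward or back, the barrier is near the method's error.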